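We begin at the reactant end of the path, with two separate molecules on the board and every bond as drawn. The whole step, with its reacting atoms labelled, is `FC(F)(F)[C:3]#[N+:5][S-:4].C1C[C:7](=[O:6])C1>>FC(F)(F)[C:3]1=[N:5][S:4][O:6][C:7]12CCC2`. As drawn, from left to right, this step is a 1,3-dipolar cycloaddition of a nitrile sulfide to a carbonyl group. This way round is computed here as a rival to the other one; whether partners of these two kinds take it in an experiment is not said here.

Let us read the structures slowly. The left partner, `FC(F)(F)[C:3]#[N+:5][S-:4]`, is a chain: a trifluoromethyl group on C3, C3 joined to N5, and N5 joined to S4. N5 carries a formal plus charge and S4 a formal minus charge. C3-N5 is drawn as a triple bond. The right partner, `[O:6]=[C:7]1CCC1`, is a ring of four carbons with one carbonyl group. C7 is the carbon of that group and O6 is its oxygen, drawn with a double bond to C7.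

Now we turn to the right-hand side of the arrow, `FC(F)(F)[C:3]1=[N:5][S:4][O:6][C:7]12CCC2`. Two new bonds form: C3-C7 and S4-O6. C7-O6 drops to a single bond. C3-N5 is drawn there as a double bond. The drawn product holds a ring of five atoms, and that ring shares one carbon with the ring of four carbons. C7 is the shared carbon, and the trifluoromethyl group stays on C3. The drawn product carries no formal charges.

From here on we need the calculation, so we agree on our terms. For the energies, unless something else is named, an energy here is an electronic energy at B3LYP-D3(BJ)/def2-SVP in the gas phase, and a barrier is counted from the complex of the two partners. For the bonds, by bond order is meant the Wiberg bond order in the IAO basis. The path runs in one stage.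

We keep our eyes on two pairs of atoms in the calculation, C3 with C7 and S4 with O6. 3% into the stretch of the path in which the bonds change, the electronic energy at B3LYP-D3(BJ)/def2-SVP in the gas phase stands at 8.8 kcal/mol above the complex of the two partners; C3-C7 is 2.52 Å long (bond order 0.06), S4-O6 is 2.74 Å long (0.04).

How high is the barrier? The calculation gives a barrier of 18.2 kcal/mol in electronic energy above the complex of the two partners at B3LYP-D3(BJ)/def2-SVP in the gas phase. Beside it stands a barrier of 20.7 kcal/mol in electronic energy above the complex of the two partners at ωB97M-V/def2-TZVP//B3LYP-D3(BJ)/def2-SVP in the gas phase.

Where does the transition state lie? The transition state comes at 42% of the stretch of the path in which the bonds change.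

How far have the bond changes come there? Judged by how far the bond changes have come at the transition state, 35% on average (under 40% early, over 60% late), the transition state is early; the per cent of the stretch says where it lies on the way, which is another measure.

At that point we look at C3-C7 and S4-O6 again. 42% into the stretch of the path in which the bonds change, the electronic energy at B3LYP-D3(BJ)/def2-SVP in the gas phase stands at 18.2 kcal/mol above the complex of the two partners; C3-C7 is 2.02 Å long (bond order 0.40), S4-O6 is 2.47 Å long (0.25). At 42% of that stretch the path is not yet at its end: the energy there lies 34.6 kcal/mol above the minimum at the product end of the path. The step as a whole comes with a -16.4 kcal/mol reaction energy in electronic energy between the minima at the two ends of the path at B3LYP-D3(BJ)/def2-SVP in the gas phase. B3LYP-D3(BJ)/def2-SVP puts this step's reaction energy too high: on the same geometries ωB97M-V/def2-TZVP gives -29.6 kcal/mol.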